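The reactant of `N[CH:6](C/[N:5]=[CH:4]/O)[NH2:2]>>N[CH:6]1C[N:5]1[CH:4](O)[NH2:2]` is an open chain: C6 bears two amino groups, one of them the group of N2, and one hydrogen, and a methylene carbon joins C6 to N5. N5 is double-bonded to C4, which carries a hydroxyl group and one hydrogen. The bonds that change in this step: two carbon-nitrogen bonds form, a carbon-nitrogen bond breaks and a carbon-nitrogen double bond becomes a single bond; the members of its class, steps that start from one molecule, drawn from a public data set and recomputed here, share this pattern. The sorting looks at the changing bonds and at which of them share an atom, at nothing beyond in the molecule; the members hold up to 10 non-hydrogen atoms. Reactant and product are neutral isomers. N2 carries two hydrogens, N5 carries none, and the methylene carbon and N5 stand between C6 and C4 along the chain. The C6-N2 bond breaks, and the N2-C4 bond forms at the doubly bonded carbon. C4-N5 drops to a single bond, and the C6-N5 bond forms. At the saddle point the reacting atoms N2, C4, N5 and C6 form a ring of four atoms. New in the product is a three-membered ring of C6, N5 and the methylene carbon: C6 bears the second amino group and one hydrogen, N5 bears C4 as its substituent, and C4 now bears the amino group of N2, the hydroxyl group and one hydrogen. One level throughout, B3LYP-D3(BJ)/def2-SVP, gas phase, geometries and harmonic frequencies included; in this class one molecule passes through the saddle point; each barrier is taken from the minimum at the reactant end of the path. To the electronic barrier is added the change in zero-point energy, the energy that a molecule's vibrations keep even at absolute zero. This step's barrier goes from 59.6 kcal/mol in electronic energy to 57.4 kcal/mol with zero-point energy: by -2.2 kcal/mol. Over 97 counted steps of the class: a median correction of -1.9 kcal/mol, -3.4 kcal/mol to -1.0 kcal/mol for four in five; this step's correction lies inside that range. With 1.9 kcal/mol taken off, the electronic barrier met the barrier with zero-point energy within 1.5 kcal/mol in at least four of five counted steps; the same serves for a further step of the class. For this step the median correction gives 57.7 kcal/mol, the computed barrier 57.4 kcal/mol: a gap of 0.3 kcal/mol, inside the margin.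

How often such an estimate holds was counted on some computed cases of the class; for further cases it may hold less often.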